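`Fc1ccccc1[C:7]([CH:3]=[C:6]=[O:10])=[O:4].FC(F)(F)[CH:9]=[O:8]`

The ketone carbon C7 of `Fc1ccccc1[C:7]([CH:3]=[C:6]=[O:10])=[O:4]` carries an ortho-fluorophenyl ring and the oxygen O4. Its other neighbour is C3, a carbon with one hydrogen that is doubly bonded to the ketene carbon C6, which bears O10. The aldehyde carbon C9 of `FC(F)(F)[CH:9]=[O:8]` carries a trifluoromethyl group, one hydrogen and the oxygen O8. Drawn as one step, the change is `Fc1ccccc1[C:7]([CH:3]=[C:6]=[O:10])=[O:4].FC(F)(F)[CH:9]=[O:8]>>Fc1ccccc1[C:7]1=[CH:3][C:6](=[O:10])[O:8][C@@H:9](C(F)(F)F)[O:4]1`. Two bonds form, O4-C9 and C6-O8. C7-C3 rises to a double bond. O4-C7 drops to a single bond, C3-C6 drops to a single bond, and C9-O8 drops to a single bond. The product carries a six-membered ring with two oxygens in it.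

The step drawn here, read from left to right, is a [4+2] cycloaddition of an alpha-oxoketene with a carbonyl compound to a 1,3-dioxin-4-one.

The forecaster reasoned that C6 was strongly electrophilic and that O4 was the nucleophilic end of the conjugated chain. The forecaster expected the trifluoromethyl group to make this aldehyde a far better partner than an ordinary aliphatic one, so the barrier should be low. The forecaster reasoned that trading the ketene double bond and the aldehyde carbonyl for two carbon-oxygen single bonds and an ester-like carbonyl should make the step clearly downhill. It thought that lost conjugation and some twist in the ring would keep that gain in check.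

Now for the height of the saddle point. Unless something else is named, an energy here is an electronic energy at ωB97M-V/def2-TZVP on geometries from B3LYP-D3(BJ)/def2-SVP in the gas phase, and a barrier is counted from the separated molecules. The calculation finds a 2.1 kcal/mol barrier in electronic energy above the separated molecules at ωB97M-V/def2-TZVP//B3LYP-D3(BJ)/def2-SVP in the gas phase. The blind forecast of 12.0 kcal/mol for the barrier in electronic energy above the separated molecules at ωB97M-V/def2-TZVP//B3LYP-D3(BJ)/def2-SVP in the gas phase came out 9.9 kcal/mol too high.

That figure is the bare electronic energy, and other kinds of energy can be quoted for the same saddle point. With zero-point energy the step has a 3.8 kcal/mol barrier in electronic energy with zero-point energy above the separated molecules at ωB97M-V/def2-TZVP//B3LYP-D3(BJ)/def2-SVP in the gas phase. Enthalpy brings a 3.1 kcal/mol barrier in enthalpy above the separated molecules at ωB97M-V/def2-TZVP//B3LYP-D3(BJ)/def2-SVP in the gas phase. The free energy comes to a 17.9 kcal/mol barrier in free energy (harmonic, 1 atm) above the separated molecules at ωB97M-V/def2-TZVP//B3LYP-D3(BJ)/def2-SVP in the gas phase. The treatment of the low modes gives an 18.5 kcal/mol barrier in free energy (low modes after Grimme, 1 atm) above the separated molecules at ωB97M-V/def2-TZVP//B3LYP-D3(BJ)/def2-SVP in the gas phase.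

A standard state fixes the concentration at which each molecule's free energy is counted, and for dissolved molecules the convention is a molar scale. On that scale the harmonic treatment yields a 16.0 kcal/mol barrier in free energy (harmonic, 1 M) above the separated molecules at ωB97M-V/def2-TZVP//B3LYP-D3(BJ)/def2-SVP in the gas phase. The low-mode treatment on that scale yields a 16.6 kcal/mol barrier in free energy (low modes after Grimme, 1 M) above the separated molecules at ωB97M-V/def2-TZVP//B3LYP-D3(BJ)/def2-SVP in the gas phase.

So far each count has begun at the separated molecules. The two partners can also meet in a complex, and the count can begin there. From that complex the calculation places an 8.1 kcal/mol barrier in electronic energy above the complex of the two partners at ωB97M-V/def2-TZVP//B3LYP-D3(BJ)/def2-SVP in the gas phase. In free energy the count from there stands at a 10.5 kcal/mol barrier in free energy (low modes after Grimme, 1 M) above the complex of the two partners at ωB97M-V/def2-TZVP//B3LYP-D3(BJ)/def2-SVP in the gas phase.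

What remains is where the step leads. The path ends with a -26.5 kcal/mol reaction energy in electronic energy between the minima at the two ends of the path at ωB97M-V/def2-TZVP//B3LYP-D3(BJ)/def2-SVP in the gas phase. The path also carries a -26.5 kcal/mol reaction energy in electronic energy between the minima at the two ends of the path at B3LYP-D3(BJ)/def2-SVP in the gas phase. The two sides show a -32.5 kcal/mol reaction energy in electronic energy between the separate, relaxed molecules of the two sides at ωB97M-V/def2-TZVP//B3LYP-D3(BJ)/def2-SVP in the gas phase. The blind forecast of -28.0 kcal/mol for the reaction energy in electronic energy between the separate, relaxed molecules of the two sides at ωB97M-V/def2-TZVP//B3LYP-D3(BJ)/def2-SVP in the gas phase came out 4.5 kcal/mol too high.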